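Let us begin with what the forecaster could see, and what it could not. It had the structures, the bonds that change, the level of theory, the medium and the question. It could not see a single number from the calculation. You are in the same position for the next few minutes, so put yourself in its seat.

Here is the step as drawn: `C[S:8][O:7][C:1]1([C:5]#[C:2]C2CC2)CCC1>>C[S@@:8](=[O:7])[C:2](C1CC1)=[C:5]=[C:1]1CCC1`. As drawn, from left to right, this step is a [2,3]-sigmatropic rearrangement of a propargylic sulfenate to an allenyl sulfoxide.

What can you read off the drawing? On the left, S8 carries a methyl group and is bonded to O7. O7 sits on C1, a carbon of a four-membered ring. C1 also carries the alkyne, with C5 attached directly to it and C2 at the far end, and C2 bears a cyclopropyl group. On the right, S8 still has its methyl group and its oxygen, but it is now bonded to C2 as well. C2, C5 and C1 form a chain of two cumulated double bonds, and C1 still belongs to the four-membered ring.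

Which bonds have to change? C2-S8 forms and C1-O7 breaks. C5-C1 rises to a double bond, O7-S8 rises to a double bond, and C2-C5 goes from triple to double. Follow the atoms around and you pass through C1, C5, C2, S8 and O7: the reacting atoms form a ring of five atoms.

Now the forecaster's reasoning. The forecaster reasoned that the new sulfur-oxygen double bond would make the step strongly downhill. The forecaster argued that C1 would give up its oxygen readily as a fully substituted ring carbon. It expected the two ring carbons on C1 to stabilise partial positive character there. It thought the cyclopropyl group on C2 would stabilise the electron reorganization at that end. The forecaster concluded that this help would keep the barrier down. A strongly downhill step, it reasoned, should have an early transition state. The forecaster pictured C1-O7 as stretched but still substantially engaged at that point. It pictured C2-S8 as only beginning to form. It also guessed a length for each of these two bonds.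

So what does the calculation say, and how high is the barrier? For all the energies here, keep one convention in mind: unless the sentence names something else, read every energy as enthalpy at M06-2X/def2-TZVP on geometries from B3LYP-D3(BJ)/def2-SVP in the gas phase and every barrier as measured from the reactant at its lowest located minimum. The climb comes out as a barrier of 25.4 kcal/mol at M06-2X/def2-TZVP//B3LYP-D3(BJ)/def2-SVP in the gas phase, in enthalpy, above the reactant at its lowest located minimum. The blind forecast of 16.0 kcal/mol for the barrier in enthalpy above the reactant at its lowest located minimum at M06-2X/def2-TZVP//B3LYP-D3(BJ)/def2-SVP in the gas phase was 9.4 kcal/mol too low.

Next, the geometry. Take the breaking bond and start from the left of the drawing, where the calculation has C1-O7 measuring 1.43 Å at the reactant end of the path. At the saddle point, the optimised structure has C1-O7 measuring 1.99 Å at the transition state. The forecast of 1.95 Å for C1-O7 was 0.04 Å too short, which counts as a hit.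

What about the forming bond? Go to the right of the drawing, where you find C2-S8 measuring 1.86 Å at the product end of the path. Now return to the saddle point, which has C2-S8 measuring 2.35 Å at the transition state. The forecast of 2.40 Å for C2-S8 was 0.05 Å too long, which counts as a hit.

Lengths are one measure of a bond, and electrons give you another. Charges are IAO charges and bond orders are Wiberg bond orders in the IAO basis, at B3LYP-D3(BJ)/def2-SVP. The two bonds named in the drawing stand at a C2-S8 bond order of 0.36 at the transition state and a C1-O7 bond order of 0.38. The other three bonds in the ring appear in the calculation as a C5-C1 bond order of 1.41, an O7-S8 bond order of 1.13 and a C2-C5 bond order of 2.29.

And the sulfur-oxygen pair, what do its charges look like? Begin with O7 with a charge of -0.50 e at the reactant end of the path and S8 with a charge of 0.32 e. Set beside them O7 with a charge of -0.70 e at the transition state and S8 with a charge of 0.68 e.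

How far along the way has the system come at the saddle point? C2-S8 has made 46% of its change in bond order. C1-O7 has made 60% of its change in bond order. The two forming and breaking bonds have made 53% of their change in bond order on average. The path runs in one stage.

Where does that place the saddle point on the path? The blind forecast that the transition state would be early does not hold: the transition state is central.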